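Groups on the ring, straight off the drawing: `c1ccc([C:6]2=[CH:3][C:9](=[O:5])[C:4](=[O:2])[O:10]2)c(-c2ccncc2)c1>>c1ccc([C:6]([CH:3]=[C:9]=[O:5])=[O:10])c(-c2ccncc2)c1.[C-:4]#[O+:2]`. The left-hand molecule, `[O:5]=[C:9]1[CH:3]=[C:6](c2ccccc2-c2ccncc2)[O:10][C:4]1=[O:2]`, is a five-membered ring with one oxygen in it, running O10, C6, C3, C9, C4 and back to O10. C6 carries the aryl group, a benzene ring with a pyridine ring on the carbon adjacent to the one bonded to C6; the pyridine is attached through the carbon para to its nitrogen. C3 carries one hydrogen and is drawn with a double bond to C6. C9 carries the exocyclic oxygen O5, C4 carries the exocyclic oxygen O2, and C9 and C4 are bonded directly, so two carbonyl groups stand on neighbouring ring atoms. C6 and C4 are the two carbons on the ring oxygen O10.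

The step drawn here, read from left to right, is a loss of carbon monoxide from a furan-2,3-dione to an alpha-oxoketene.

Now the bookkeeping, left to right. In the reactant C4 has three neighbours: O10, C9 and O2. Two bonds break, O10-C4 and C4-C9, and these are both of the ring bonds at C4. No bond forms between atoms that were apart. C4 leaves with O2 still attached, as `[C-:4]#[O+:2]`, and C4-O2 ends up as the triple bond of that molecule. What remains is an open chain, `[O:5]=[C:9]=[CH:3][C:6](=[O:10])c1ccccc1-c1ccncc1`, running from the aryl group through C6, C3 and C9 to O5. In it O10 hangs on C6 alone, and O10-C6 rises to a double bond, so C6 is now a ketone carbon that still bears the aryl group. C3-C6 drops to a single bond. C9-C3 rises to a double bond. O5 stays on C9, and C9 now has just two neighbours, C3 and O5, at the cumulated end of the chain. C3 keeps its hydrogen throughout. The bonds that change all lie in the old ring and at its two exocyclic oxygens; the benzene and pyridine rings hold none of them, and the aryl group stays on C6 on both sides of the arrow. One molecule goes in, two come out.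

Energies are electronic, at B3LYP-D3(BJ)/def2-SVP in the gas phase, counted from the minimum at the reactant end of the path; how far a bond has come means the share made of its change in Wiberg bond order between the path's two ends. This step's barrier is 27.6 kcal/mol and its reaction energy +17.7 kcal/mol. At the saddle point O10-C4 measures 2.07 Å (bond order 0.25) and C4-C9 measures 2.07 Å (bond order 0.37). At the saddle point the two breaking bonds have come 67% of their way on the mean; its class, 158 steps computed alike, has a median of 69%, with eight of ten from 65% to 74%: this step lies inside that span. Of these steps the half with a reaction energy of +18.8 kcal/mol or under has its saddle points at a median of 67%, the other half at 72%: in this class the bonds have come less far at the saddle points of the less uphill steps; this step is of the less uphill half. Three classes computed alike, in the order of their median reaction energies, each with that median and with the median of how far the bonds have come at its saddle points: 196 steps of the kind a retro-Diels-Alder loss of dinitrogen from the bicyclic adduct of an azine and an alkene: -35.2 kcal/mol, 39%; 614 steps of the kind a hetero-Diels-Alder reaction of a diene with a heterodienophile: -15.4 kcal/mol, 43%; this step's own class, 158 steps: +18.8 kcal/mol, 69%. Over the steps of this step's class the bond in O10-C4's place is the further along at the saddle point in 78 of every 100, the one in C4-C9's place in 0; in 22 the two are level or no call can be made; in this step O10-C4 is the further along. Within 5 points of the median of this step's class: there lie eight of ten or more of its steps, and so much a next step of the class has to allow for; less far the less uphill that next step is.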